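`Cl[C:9]([CH:5]=[CH2:7])=[CH2:4].C[C:1](C=O)=[CH2:2]`

Start with the ring of the reacting atoms, which at the saddle point has six members: C4, C9, C5 and C7 come from one molecule, C1 and C2 from the other. Keep the drawing in front of you: `Cl[C:9]([CH:5]=[CH2:7])=[CH2:4].C[C:1](C=O)=[CH2:2]>>C[C@:1]1(C=O)[CH2:7][CH:5]=[C:9](Cl)[CH2:4][CH2:2]1`. As drawn, from left to right, this step is a Diels-Alder reaction.

What can you read off the structures? In `[CH2:7]=[CH:5][C:9](=[CH2:4])Cl`, C9 carries the chlorine, and C4 and C7 are the two methylene ends. In `[CH2:2]=[C:1](C)C=O`, C1 carries a methyl group and the formyl group, and C2 is its methylene end. Which bonds are new? Two form, C7-C1 and C4-C2. What becomes of the old ones? C5-C9 rises to a double bond, while C7-C5, C9-C4 and C1-C2 each drop to a single bond. The product `C[C@:1]1(C=O)[CH2:7][CH:5]=[C:9](Cl)[CH2:4][CH2:2]1` holds a six-membered carbon ring, with the chlorine still on C9 and both substituents of C1 still in place.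

The saddle point you are looking at is the exo one, with the formyl group s-cis to the reacting C1-C2 double bond. It and the minima on both sides were optimised at B3LYP-D3(BJ)/def2-SVP. So, class, what are the open questions? How high is the barrier, what is the reaction energy, and how far do these numbers differ at two other levels on the same structures?

Here the level is B3LYP-D3(BJ)/def2-SVP in the gas phase, energies are told in electronic energy and a barrier is measured from the separated molecules, save where something else is named. The calculation places the saddle point at a 12.0 kcal/mol barrier above the separated molecules, in electronic energy at B3LYP-D3(BJ)/def2-SVP in the gas phase. For the step as a whole, you get a -43.0 kcal/mol reaction energy between the separate, relaxed molecules of the two sides, in electronic energy at B3LYP-D3(BJ)/def2-SVP in the gas phase.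

Now leave every structure as it stands and change the basis set alone. The saddle point then comes out at a 15.6 kcal/mol barrier above the separated molecules, in electronic energy at B3LYP-D3(BJ)/def2-TZVP//B3LYP-D3(BJ)/def2-SVP in the gas phase. The step as a whole comes to a -35.5 kcal/mol reaction energy between the separate, relaxed molecules of the two sides, in electronic energy at B3LYP-D3(BJ)/def2-TZVP//B3LYP-D3(BJ)/def2-SVP in the gas phase. And the shift? From B3LYP-D3(BJ)/def2-SVP to B3LYP-D3(BJ)/def2-TZVP//B3LYP-D3(BJ)/def2-SVP the barrier, counted from the separated molecules, rises by 3.6 kcal/mol; both barriers are in electronic energy in the gas phase.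

Next, go back to the original basis set and change the functional, with the structures again left as they stand. Here you read a 10.3 kcal/mol barrier above the separated molecules, in electronic energy at PBE0-D3(BJ)/def2-SVP//B3LYP-D3(BJ)/def2-SVP in the gas phase. For the whole step, the calculation gives a -53.3 kcal/mol reaction energy between the separate, relaxed molecules of the two sides, in electronic energy at PBE0-D3(BJ)/def2-SVP//B3LYP-D3(BJ)/def2-SVP in the gas phase. What is the shift this time? From B3LYP-D3(BJ)/def2-SVP to PBE0-D3(BJ)/def2-SVP//B3LYP-D3(BJ)/def2-SVP the barrier, counted from the separated molecules, falls by 1.7 kcal/mol; both barriers are in electronic energy in the gas phase. Outside that comparison, ωB97M-V/def2-TZVP, which benchmarks usually find more accurate, gives this step a barrier of 19.7 kcal/mol and a reaction energy of -44.7 kcal/mol on the same geometries.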